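The bonds to be made and broken can be read off `COC(=O)[C:7](=[CH2:5])[CH2:4][O:3][S@:9](=O)c1ccccc1>>COC(=O)[C:7]([CH2:5][S:9](=O)(c1ccccc1)=[O:3])=[CH2:4]`: C5-S9 forms and C4-O3 breaks.

The step drawn here, read from left to right, is a [2,3] rearrangement of an allyl sulfinate to an allyl sulfone.

What else has to change in the drawing? C5-C7 drops to a single bond and C7-C4 rises to a double bond. O3-S9 gains double-bond character.

Which groups sit on or next to the reacting atoms? C7 carries the ester group. S9 carries the phenyl ring and a second oxygen. C4 and C5 each bear two hydrogens.

Does an intermediate lie between the two ends? The path has a single stage. At the transition state the reacting atoms C5, C7, C4, O3 and S9 form a ring of five atoms.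

How long are the two bonds there? The bond to be broken starts as C4-O3 at 1.43 Å at the reactant end of the path, and the bond to be made ends as C5-S9 at 1.86 Å at the product end of the path. The saddle point has C5-S9 at 2.39 Å and C4-O3 at 1.94 Å at the transition state.

How far has each bond come? Charges are IAO charges and bond orders are Wiberg bond orders in the IAO basis, at B3LYP-D3(BJ)/def2-SVP. In the calculation, C5-S9 has covered 42% of the way to its product bond order at the transition state, and C4-O3 has covered 52% of the way to its product bond order.

Where does that place the saddle point between reactant and product? The two forming and breaking bonds have made 47% of their change in bond order on average, and the transition state is central.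

Does charge gather on the oxygen that C4 is losing? For the atom linking C4 to S9, the calculation has -0.56 e on O3 at the reactant end of the path, then -0.71 e on O3 at the transition state. Its sulfur neighbour shows 1.23 e on S9 at the reactant end of the path, then 1.48 e on S9 at the transition state.

How high is the climb to this saddle point? The setting, unless another is named: electronic energy, ωB97M-V/def2-TZVP//B3LYP-D3(BJ)/def2-SVP, the gas phase, with a barrier measured from the minimum at the reactant end of the path. The climb comes out as a 30.8 kcal/mol barrier at ωB97M-V/def2-TZVP//B3LYP-D3(BJ)/def2-SVP in the gas phase, in electronic energy, above the minimum at the reactant end of the path.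

Does a continuum medium shift it? Going from the gas phase to a conductor-like polarizable continuum model of acetonitrile at B3LYP-D3(BJ)/def2-SVP, in electronic energy, lowers the barrier, counted from the reactant at its lowest located minimum, by 1.4 kcal/mol.

Where does the step end? The two ends of the path are separated by a reaction energy of -12.5 kcal/mol at ωB97M-V/def2-TZVP//B3LYP-D3(BJ)/def2-SVP in the gas phase, in electronic energy, between the minima at the two ends of the path.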